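The reaction as drawn is `C(=O)(C1[C@@H](C([C:6]#[CH:2])=C(SCC(c2ccccc2)=O)NC=1C)c1cccs1)C.c1cc(ccc1F)C[N:9]=[N+:1]=[N-:5]>>c1ccc(C(CSC2NC(=C([C@@H](C=2[c:6]2[cH:2][n:5][n:1][n:9]2Cc2ccc(cc2)F)c2sccc2)C(C)=O)C)=O)cc1`.

The substrate carries a six-membered ring with one ring nitrogen. That ring bears an acetyl group, a methyl group, a thiophene ring and a sulfur linked through a methylene to a benzoyl group. C6 sits on a carbon of that ring, and this carbon has the sulfur-bearing ring carbon on one side and the thiophene-bearing ring carbon on the other. C2, the other alkyne carbon, carries one hydrogen. In the fluorobenzyl azide, N9 carries the methylene of the fluorobenzyl group, N1 in the middle has the formal positive charge, and N5 at the terminus has the formal negative charge.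

Which bonds have to form? Two do, C2-N5 and C6-N9. The product holds a new five-membered ring of two carbons and three nitrogens. In that ring C6 carries the sulfur-bearing ring, and its neighbour N9 carries the methylene of the fluorobenzyl group. In kind, the step is a cycloaddition of an azide to a terminal alkyne that gives the 1,5-triazole. The neural network potential OrbMol v2 supplied both energies and geometries. The potential was built to copy ωB97M-V/def2-TZVPD. A small network taught on related steps at the potential's target DFT level corrected both geometries and energies.

Which of the two new bonds is the shorter at the transition state? C2-N5 at the saddle, 2.10 Å, is shorter than C6-N9, 2.21 Å. For comparison, the calculation finds C2-N5 of length 1.36 Å in the path's last minimum and C6-N9 at 1.36 Å at the product end.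

How far have the bonds changed at the saddle point? For this question and the next, GFN2-xTB yielded the Wiberg bond orders and the charges. The two new bonds appear as C2-N5 with a bond order of 0.30 in the transition state and C6-N9 with a bond order of 0.20. The triple bond of the substrate appears as C2-C6 with a bond order of 2.51. The azide chain has N9-N1 with a bond order of 1.48 and N1-N5 with a bond order of 2.05.

Which partner gives electrons to the other? The substrate has given up electron density at the transition state, and the fluorobenzyl azide has taken up electron density at the transition state.

What is the barrier? For the energies here, values are gas-phase electronic energy, counted from the partners' complex. This step has a barrier of 23.4 kcal/mol. A single arrangement and conformer of the partners was followed, and a lower one is not ruled out.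

And where does the step finish? The calculation puts it at a -69.8 kcal/mol reaction energy between the minima at either end.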